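Faced with `[CH3:6][OH:7].C[C@H](c1ccccc1F)[CH:8]=[O:9]>>[CH2:6]=[O:7].C[C@H](c1ccccc1F)[CH2:8][OH:9]`, the forecaster thought the direction as drawn unfavourable. As drawn, from left to right, this step is an uncatalysed transfer of two hydrogens from an alcohol to a carbonyl group. Partner A is `[CH3:6][OH:7]`, which bears H7, H6, C6 and O7, and partner B is `C[C@@H]([CH:8]=[O:9])c1ccccc1F`, which bears C8 and O9.

What must change can be read from the drawing. H7 passes from O7 to O9, and H6 passes from C6 to C8. The bonds H6-C8 and H7-O9 form, while H6-C6 and O7-H7 break. C6-O7 rises to a double bond, and C8-O9 drops to a single bond. C8 is joined to a carbon that bears a methyl group and a fluorophenyl ring.

Where should the transition state lie? The forecaster reasoned that partner A would be the poorest possible hydride donor among alcohols. It reasoned that C6 would have no alkyl substituents to stabilise developing positive character. The forecaster expected the step to cost energy overall, and it reasoned that this cost would push the transition state toward the product side. The forecaster concluded that the transition state would be late. The proton H7 should be nearly transferred to O9 at that point, and the forming H6-C8 bond should still be stretched. The forecaster guessed a length for each of these two bonds.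

How high should the climb be? The forecaster reasoned that no metal or acid would polarise the carbonyl group, and it expected the poor donor and the energy cost to raise the barrier further. The forecaster guessed a figure for that barrier above the complex of the two partners.

What, then, does the calculation say about the energy? Barriers are counted from the complex of the two partners; unless something else is named they are given in electronic energy, in the gas phase, at ωB97M-V/def2-TZVP//B3LYP-D3(BJ)/def2-SVP. The step as a whole comes with a reaction energy of 7.3 kcal/mol in electronic energy between the minima at the two ends of the path at ωB97M-V/def2-TZVP//B3LYP-D3(BJ)/def2-SVP in the gas phase. For the climb itself the calculation gives a barrier in electronic energy above the complex of the two partners at ωB97M-V/def2-TZVP//B3LYP-D3(BJ)/def2-SVP in the gas phase that comes to 37.3 kcal/mol. The blind forecast of 41.0 kcal/mol for the barrier in electronic energy above the complex of the two partners at ωB97M-V/def2-TZVP//B3LYP-D3(BJ)/def2-SVP in the gas phase was 3.7 kcal/mol too high.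

Where does the hydrogen moving between the two carbons stand? The path ends with H6-C8 at 1.11 Å at the product end of the path, and the optimised transition state has H6-C8 at 1.35 Å at the transition state. The forecast of 1.32 Å for H6-C8 was 0.03 Å too short, which counts as a hit.

The same question goes to the hydrogen moving between the two oxygens. Here the path ends with H7-O9 at 0.97 Å at the product end of the path, and the computed transition state has H7-O9 at 1.17 Å at the transition state. The forecast of 1.12 Å for H7-O9 was 0.05 Å too short, which counts as a hit.

What of the two bonds that break, both on partner A? The path opens with H6-C6 at 1.11 Å at the reactant end of the path and O7-H7 at 0.97 Å. The transition state shows H6-C6 at 1.34 Å at the transition state and O7-H7 at 1.21 Å.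

What does each partner pay to reach this geometry? The electronic distortion energy of partner A at B3LYP-D3(BJ)/def2-SVP in the gas phase, 49.4 kcal/mol, is larger than that of partner B, 16.6 kcal/mol. Set against that cost stands an electronic interaction energy of -44.5 kcal/mol between the two distorted partners at the transition state at B3LYP-D3(BJ)/def2-SVP in the gas phase.

How do the frontier orbitals of the partners pair up? Partner A has the HOMO of partner A at -7.3 eV at B3LYP-D3(BJ)/def2-SVP and the LUMO of partner A at 1.4 eV at B3LYP-D3(BJ)/def2-SVP. Partner B has the HOMO of partner B at -6.7 eV at B3LYP-D3(BJ)/def2-SVP and the LUMO of partner B at -1.1 eV at B3LYP-D3(BJ)/def2-SVP. The gap from the HOMO of partner A to the LUMO of partner B at B3LYP-D3(BJ)/def2-SVP, 6.2 eV, is smaller than the gap from the HOMO of partner B to the LUMO of partner A at B3LYP-D3(BJ)/def2-SVP, 8.1 eV.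

Which way has charge moved by the top of the climb? The charges are IAO charges and the bond orders are of Wiberg's kind, in the IAO basis, at B3LYP-D3(BJ)/def2-SVP. Partner A has given up 0.19 e of charge at the transition state, and partner B has taken up 0.19 e of charge at the transition state.

What remains of each bond at that point? The bond order of H6-C8 at the transition state, 0.46, and that of H7-O9, 0.46, are about the same. The two bonds that break show an H6-C6 bond order of 0.47 at the transition state and an O7-H7 bond order of 0.42. The carbon-oxygen bonds of the two partners show a C6-O7 bond order of 1.35 and a C8-O9 bond order of 1.31.

The last question is how far each change has gone. H6-C8 stands at 49% of its change in bond order, and H7-O9 stands at 51% of its change in bond order. On partner A, H6-C6 stands at 50% of its change in bond order, and O7-H7 stands at 51% of its change in bond order. The four forming and breaking bonds have made 50% of their change in bond order on average. H6-C8, H7-O9, H6-C6 and O7-H7 are about equally far along at the transition state, and along the path the bonds change in one stage. As for its place along the path, the blind forecast that the transition state would be late does not hold: the saddle point is central.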